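`C[OH:2].[H]/N=[C:3](/C)[CH:4]=C`

Two bonds have to be made, H2-C4 and O2-C3, and two have to be broken, O2-H2 and C3-C4, in this reaction: `C[OH:2].[H]/N=[C:3](/C)[CH:4]=C>>[H]/N=[C:3](/C)[O:2]C.C=[CH2:4]`. A carbon-hydrogen bond forms, a carbon-oxygen bond forms, a carbon-carbon bond breaks and a hydrogen-oxygen bond breaks: this pattern the step shares with the other members of its class, steps that start from two molecules, all from a public data set, all recomputed at one level. The sorting looks at the changing bonds and at which of them share an atom, at nothing beyond in the molecules; the members hold up to 10 non-hydrogen atoms. Methanol supplies O2 and H2: O2 bears a methyl group, and H2 is its hydroxyl hydrogen. The partner is an imine. Its C3 bears a methyl group, a double bond to a nitrogen that carries one hydrogen, and a single bond to C4. C4 is the inner carbon of a vinyl group: besides C3, it bears one hydrogen and a double bond to a terminal methylene carbon. Neither molecule carries a formal charge. H2 and C4 stand in separate molecules, as do O2 and C3, so each new bond joins methanol to the imine. The two bonds that break lie one in each starting molecule: O2-H2 in methanol and C3-C4 in the imine. At the saddle point O2, H2, C4 and C3 form a ring of four atoms. Two molecules come out of the step. One is an imidate, in which C3 bears the methoxy oxygen O2 where the vinyl group stood. The other is ethene, in which C4 bears the former H2 where C3 stood. Measured from the separated molecules, the two barriers share one level, B3LYP-D3(BJ)/def2-SVP, which also gave geometries and harmonic frequencies; each gas counts as ideal, 1 atm, 298.15 K; in this class two molecules meet at the saddle point. From electronic to Gibbs free energy a barrier adds three changes: zero-point energy, thermal enthalpy, and entropy times minus the temperature. This step's barrier: 69.3 kcal/mol in electronic energy, 76.5 kcal/mol in free energy; the correction is +7.2 kcal/mol. Two molecules become one unit at the saddle point, so free motion turns into vibration: the entropy term alone comes to +11.3 kcal/mol. Counted over 66 of the class's steps, the correction has a median of +7.8 kcal/mol; the middle four fifths reach from +6.5 kcal/mol to +9.8 kcal/mol; the step told here lies inside that range. With only the electronic barrier of a further step in hand: add 7.8 kcal/mol, keep 2.0 kcal/mol as margin; at least four of five counted steps lay inside. Applied here the rule yields 77.1 kcal/mol, the calculation 76.5 kcal/mol; that leaves 0.6 kcal/mol, which is inside the margin. With the geometries unchanged, a better level, ωB97M-V/def2-TZVP, gives this step an electronic barrier of 79.0 kcal/mol.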